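The forecaster could see the structures and the bonds that change, and nothing more. It could not see any energy, any distance or any charge. The drawing in front of it was this: `c1nc2c(cc(cc2)COc2nc(n[c:7]([Cl:8])c2)SCC(OCC)=O)cc1.[n-:9]1cccn1>>c1(c[c:7](nc(SCC(=O)OCC)n1)-[n:9]1nccc1)OCc1cc2cccnc2cc1.[Cl-:8]`. The step is an attack of an anionic nucleophile on a halogen-bearing aromatic carbon.

The substrate has a central ring of six atoms, two of them nitrogen. Around that ring stand a sulfur that carries the side chain with the ethyl ester, an oxygen linked through a methylene group to a quinoline, and one ring hydrogen. C7 is the ring carbon that bears Cl8, and N9 is a nitrogen of the pyrazolide. On the right of the arrow C7 bears N9, and chloride stands alone. So C7-N9 forms and C7-Cl8 breaks.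

The forecaster reasoned that C7 was activated, with both ring nitrogens able to take up the negative charge. It thought the alkoxy group would blunt this activation somewhat. The forecaster pictured the pyrazolide as a moderately strong nucleophile, with its charge spread over two nitrogens and a ring. It thought chloride a good leaving group. Attack should be the harder part of the event. The forecaster expected the new C7-N9 bond to be well formed at the saddle point, while C7-Cl8 should be moderately stretched. The forecaster reasoned that the attraction between anion and substrate must be paid back in part at the saddle point, and that the charge would stay well spread out there.

Now the energies: the measure is gas-phase free energy (low modes treated after Grimme, 298 K, 1 atm), from the complex of the two partners. The source of both energies and geometries is OrbMol v2, which is a neural network potential.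

For the step as drawn, the calculation yields a barrier of 10.6 kcal/mol. The blind forecast of 13.0 kcal/mol for the barrier ended up 2.4 kcal/mol too high. The step as a whole comes with a reaction energy of -25.6 kcal/mol, between the minima at either end, where the products stay together as one complex. A single arrangement and conformer of the partners was followed, and a lower one is not ruled out.

Next, the two bonds. GFN2-xTB supplied the Wiberg bond orders and the charges. The saddle point itself carries a bond order of 0.39 for C7-N9 at the saddle and a bond order of 0.91 for C7-Cl8.

Take the new bond. The product has C7-N9 of length 1.40 Å at the path's product end. The computed saddle point has C7-N9 at 2.00 Å at the saddle. The guess of 1.87 Å for C7-N9 turned out 0.13 Å too short.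

Then the bond to chlorine. The reactant side has a C7-Cl8 distance of 1.73 Å at the start of the path, and the saddle point has C7-Cl8 measuring 1.78 Å at the transition state. The guess of 2.12 Å for C7-Cl8 turned out 0.34 Å too long. The potential imitates ωB97M-V with def2-TZVPD. A correction fitted to DFT on like steps lowered the energy of the saddle point by three tenths of a kcal/mol.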